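I begin with the ring of atoms in which the bonds change, and I read it from the reaction as drawn: `c1csc([C:6]#[N+:9][O-:4])c1.CC[C:5](C)=[CH2:3]>>CC[C@@:5]1(C)[O:4][N:9]=[C:6](c2cccs2)[CH2:3]1`. At the saddle point the reacting atoms form a ring of five: C6, N9, O4, C5 and C3. As drawn, from left to right, this step is a 1,3-dipolar cycloaddition of a nitrile oxide to an alkene.

Now I go through the atoms. On the left, C6 carries the thiophene ring and a triple bond to N9, and N9 carries O4. C5 bears a methyl group, an ethyl group and a double bond to the methylene end C3. Two bonds form: C6-C3 and O4-C5. C3-C5 drops to a single bond. C6-N9 is drawn as a double bond on the right.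

That settles the structures, and I turn to the energies. The saddle point and the minima on both sides were optimised at B3LYP-D3(BJ)/def2-SVP. Every other level here is a single point on those geometries. How high is the saddle point at each level? How far apart do the levels stand for this one step? What follows is electronic energy at B3LYP-D3(BJ)/def2-SVP in the gas phase, with each barrier counted from the separated molecules, wherever nothing else is named. At the geometry's own level I write down a barrier that comes to 8.3 kcal/mol in electronic energy above the separated molecules at B3LYP-D3(BJ)/def2-SVP in the gas phase. Next comes a barrier that comes to 9.1 kcal/mol in electronic energy above the separated molecules at PBE0-D3(BJ)/def2-SVP//B3LYP-D3(BJ)/def2-SVP in the gas phase. The remaining single point brings a barrier that comes to 15.6 kcal/mol in electronic energy above the separated molecules at M06-2X/def2-TZVP//B3LYP-D3(BJ)/def2-SVP in the gas phase.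

Now I look at the product end of the step. For the geometry's own level I note a -46.3 kcal/mol reaction energy in electronic energy between the separate, relaxed molecules of the two sides at B3LYP-D3(BJ)/def2-SVP in the gas phase. The next entry is a -52.9 kcal/mol reaction energy in electronic energy between the separate, relaxed molecules of the two sides at PBE0-D3(BJ)/def2-SVP//B3LYP-D3(BJ)/def2-SVP in the gas phase. The remaining one is a -49.5 kcal/mol reaction energy in electronic energy between the separate, relaxed molecules of the two sides at M06-2X/def2-TZVP//B3LYP-D3(BJ)/def2-SVP in the gas phase.

Back to the barrier, and I keep the same order of levels. Going from B3LYP-D3(BJ)/def2-SVP to PBE0-D3(BJ)/def2-SVP//B3LYP-D3(BJ)/def2-SVP, in electronic energy in the gas phase, moves the barrier, counted from the separated molecules, by 0.8 kcal/mol: the two values count as about the same. That leaves one comparison to write down. Going from B3LYP-D3(BJ)/def2-SVP to M06-2X/def2-TZVP//B3LYP-D3(BJ)/def2-SVP, in electronic energy in the gas phase, raises the barrier, counted from the separated molecules, by 7.3 kcal/mol.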